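I begin with the drawing. One partner is `N#CC[C:8]#[N+:6][S-:7]`. A cyanomethyl group sits on C8. C8 is triply bonded to N6, and N6 carries S7. The other partner is `C[C:9](C)=[CH:4]CC#N`. Two methyl groups sit on C9. C4 carries one hydrogen and a methylene with a cyano group on it. A carbon-carbon double bond joins C4 and C9.

Now the whole step: `N#CC[C:8]#[N+:6][S-:7].C[C:9](C)=[CH:4]CC#N>>C[C:9]1(C)[S:7][N:6]=[C:8](CC#N)[C@H:4]1CC#N`. I commit to the bonds. C8-C4 forms. S7-C9 forms. C4-C9 drops to a single bond. C8-N6 drops to a double bond. The product holds a five-membered ring.

Next, the one change. The second member starts from `C[C:8]#[N+:6][S-:7]`. A methyl group stands on C8 there. The alkene stays as it was. The varied group therefore sits directly on an atom that gains a bond. I call the two the cyanomethyl member and the methyl member.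

The forecaster judged the alkene a moderately electron-rich partner. It reasoned that the filled alkene orbital and the empty orbital of the nitrile sulfide should govern the step. It thought anything lowering that empty orbital should lower the barrier. It thought methyl would make C8 a slightly poorer electrophile. It expected the cyanomethyl group to pull density from C8. It expected part of that stabilization to be felt in the isolated molecule too. The forecaster concluded that the cyanomethyl member would have the lower barrier and guessed a definite gap.

Barriers are counted from the separated molecules; unless something else is named they are given in electronic energy, in the gas phase, at ωB97M-V/def2-TZVP//B3LYP-D3(BJ)/def2-SVP. The blind forecast that the cyanomethyl member would have the lower barrier holds: the barrier in electronic energy above the separated molecules at ωB97M-V/def2-TZVP//B3LYP-D3(BJ)/def2-SVP in the gas phase for the cyanomethyl member, 6.9 kcal/mol, is lower than that for the methyl member, 10.9 kcal/mol. On the size of the gap, the blind forecast of 1.5 kcal/mol for the gap by which the cyanomethyl member would lie below the other, both barriers taken in electronic energy above the separated molecules at ωB97M-V/def2-TZVP//B3LYP-D3(BJ)/def2-SVP in the gas phase, came out 2.5 kcal/mol too small. For the one change on C8, the barrier in electronic energy above the separated molecules at ωB97M-V/def2-TZVP//B3LYP-D3(BJ)/def2-SVP in the gas phase of the methyl member lies 4.0 kcal/mol above that of the cyanomethyl member.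

Now the saddle points, one member at a time. The group changed on C8, and C8 is an atom of C8-C4. I take that bond now. The cyanomethyl member shows lengths of 2.26 Å for C8-C4 and 2.82 Å for S7-C9 at the transition state of the cyanomethyl member. The methyl member shows lengths of 2.23 Å for C8-C4 and 2.73 Å for S7-C9 at the transition state of the methyl member.

I also want to know how far each bond has come. Bond orders are Wiberg bond orders in the IAO basis, at B3LYP-D3(BJ)/def2-SVP. I set the members side by side: the two members are about the same in the C8-C4 distance, the share of its change in bond order that C8-C4 has made and the share of its change in bond order that S7-C9 has made, all at the transition state.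

Now the sulfur end, S7-C9. S7-C9 at the transition state of the cyanomethyl member, 2.82 Å, is longer than that bond at the transition state of the methyl member, 2.73 Å. Next I place both saddle points on the path: the transition state is early in both members.

I move to the end of the path, the closed ring. The reaction energy in electronic energy between the separate, relaxed molecules of the two sides at ωB97M-V/def2-TZVP//B3LYP-D3(BJ)/def2-SVP in the gas phase for the cyanomethyl member, -57.8 kcal/mol, is lower than that for the methyl member, -48.9 kcal/mol.

One more pair of barriers remains. The barrier in electronic energy above the separated molecules at B3LYP-D3(BJ)/def2-SVP in the gas phase for the cyanomethyl member, 1.5 kcal/mol, is lower than that for the methyl member, 5.7 kcal/mol.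

Does the barrier go along with the S7-C9 distance at the transition state?

In this pair the lower barrier in electronic energy above the separated molecules at ωB97M-V/def2-TZVP//B3LYP-D3(BJ)/def2-SVP in the gas phase goes with the longer S7-C9 distance at the transition state.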